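Read this drawing for the groups on and next to the reacting atoms: `C/[N:2]=[CH:6]/[CH:1]=[C:7](/c1cccc(F)c1)[CH3:3]>>C[NH:2]/[CH:6]=[CH:1]\[C:7](c1cccc(F)c1)=[CH2:3]`. The step drawn here, read from left to right, is a [1,5] sigmatropic shift of hydrogen from a methyl group, cis to the imine carbon and facing the lone pair of nitrogen, to the nitrogen of a 1-azadiene, giving a dienamine. On the left, `C/[N:2]=[CH:6]/[CH:1]=[C:7](\[CH3:3])c1cccc(F)c1`, N2 bears a methyl group of its own and is double-bonded to C6. C6 and C1 each carry one hydrogen and are joined by a single bond. C7, double-bonded to C1, holds two groups: the methyl carbon C3, which supplies H3, and a phenyl ring with fluorine meta to the point of attachment. Across the C1-C7 double bond that ring stands trans to C6. Across the N2-C6 double bond the methyl group on nitrogen stands trans to C1. H3 leaves C3 and lands on N2: the H3-C3 bond breaks and the H3-N2 bond forms. C3-C7 rises to a double bond, C1-C6 rises to a double bond, C7-C1 drops to a single bond and C6-N2 drops to a single bond. New in the product, `[CH2:3]=[C:7](/[CH:1]=[CH:6]\[NH:2]C)c1cccc(F)c1`, are the N-H bond on N2, which now bears hydrogen, methyl and C6, a methylene end at C3, and a cis arrangement of N2 and C7 across the C1-C6 double bond. Counted from the reactant at its lowest located minimum: electronic energies, gas phase, geometries from B3LYP-D3(BJ)/def2-SVP throughout. -0.9 kcal/mol: by so much this step's barrier moves from B3LYP/def2-SVP, 26.3 kcal/mol, to B3LYP-D3(BJ)/def2-SVP, 25.4 kcal/mol. Computed alike, 193 steps of its class show a median move of -0.7 kcal/mol; eight of ten of those steps lie between -1.4 kcal/mol and -0.4 kcal/mol: this step lies inside that span. The barrier at B3LYP-D3(BJ)/def2-SVP of a next step computed alike is estimated by its barrier at B3LYP/def2-SVP with the class's median added, give or take 0.7 kcal/mol: for eight of ten or more of the counted steps the allowance was enough. With no median added, this step's two barriers, 26.3 kcal/mol and 25.4 kcal/mol, are 0.9 kcal/mol apart; with the median added the sum reads 25.6 kcal/mol and misses by 0.2 kcal/mol: within the allowance. This step is one of the 193 steps counted.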